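Let us start with what the forecaster has in front of it, and what it lacks. It sees the two drawn structures, the bonds that change, the level and the medium. It sees no number of the calculation. On the board the reactant is `COC(OC)[C@@H:1]([CH2:5][CH:6]=[CH2:9])[CH:8]=[CH2:3]` and the product is `COC(OC)/[CH:1]=[CH:8]/[CH2:3][CH2:9][CH:6]=[CH2:5]`. We can read the change straight off the drawings. C5-C1 breaks, and C9-C3 forms between the two terminal alkene carbons. C1-C8 rises to a double bond and so does C6-C5. C9-C6 drops to a single bond, and C8-C3 drops to a single bond as well. The six reacting atoms close a ring of six at the saddle point, and the shape asked about is the boat. The dimethoxymethyl group stands on C1, one end of the bond that is given up.

Now the reasoning from the structures alone. The forecaster pictured six atoms rearranging in one cyclic array, and it expected neither charges nor intermediates. The forecaster reasoned that the boat sets the two allyl fragments eclipsed over each other, and it thought this should cost energy against a staggered chair. From that it expected a barrier above that of a typical chair path. The forecaster argued that the same eclipsing would push the fragments apart, so that both partial bonds should be stretched. The forecaster thought the acetal group might support odd-electron density next to it, so the breaking bond was expected to be stretched beyond the forming one. The forecaster judged that the new alkene would gain nothing strongly stabilising, so it expected a reaction energy close to even and a saddle point in the middle of the path.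

We turn to the optimised saddle point, and we begin with geometry. At the forming end we find C9-C3 measuring 2.23 Å at the transition state, and the forecast of 2.05 Å for C9-C3 is 0.18 Å shorter than the calculated value. The bond that is given up starts with C5-C1 measuring 1.55 Å at the reactant end of the path. At the top of the path the structure has C5-C1 measuring 2.23 Å at the transition state; here the forecast of 2.15 Å for C5-C1 is 0.08 Å shorter than the calculated value and counts as a hit. The vibration that carries the molecule over the top appears as a single imaginary frequency of 485i cm-1.

Next we ask how far each bond has come, and for that we need a convention: by bond order is meant the Wiberg bond order in the IAO basis, by charge the IAO charge, at B3LYP-D3(BJ)/def2-SVP. For the new bond, C9-C3 has made 39% of its change in bond order at the transition state. For the old one, C5-C1 has made 61% of its change in bond order. We also note that on average the two forming and breaking bonds stand at 50% of their change in bond order. On the place of the saddle point along the path, the blind forecast that the transition state would be central holds: the transition state is central.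

What remains is the height. Our convention for energies: the level is ωB97X-D/def2-TZVP//B3LYP-D3(BJ)/def2-SVP in the gas phase and the energies are given in electronic energy, unless something else is named; a barrier is counted from the minimum at the reactant end of the path. Between the two ends of the path the calculation finds a -2.0 kcal/mol reaction energy in electronic energy between the minima at the two ends of the path at ωB97X-D/def2-TZVP//B3LYP-D3(BJ)/def2-SVP in the gas phase. The geometry's own method yields a barrier of 37.7 kcal/mol in electronic energy above the minimum at the reactant end of the path at B3LYP-D3(BJ)/def2-SVP in the gas phase. The climb we want to judge comes out as a barrier of 45.2 kcal/mol in electronic energy above the minimum at the reactant end of the path at ωB97X-D/def2-TZVP//B3LYP-D3(BJ)/def2-SVP in the gas phase. The blind forecast of 40.0 kcal/mol for the barrier in electronic energy above the minimum at the reactant end of the path at ωB97X-D/def2-TZVP//B3LYP-D3(BJ)/def2-SVP in the gas phase lies 5.2 kcal/mol under the calculated value.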